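A: Start with what the forecaster could see: the two structures, the bonds that change, the level, the medium and what was asked. It saw no number of the calculation.

B: Then show me what it had in front of it.

A: The step as drawn is `CC/[C:6](=[N:8]\C1CC1)[N:5](C)[C:2](C)=O>>CC/[C:6]([N:8](C1CC1)[C:2](C)=O)=[N:5]\C`.

B: What kind of step is that?

A: As drawn, from left to right, this step is a 1,3-shift of an acyl group between the two nitrogens of an amidine.

B: Walk me through the atoms.

A: On the left, the acetyl carbon C2 sits on N5, which also bears a methyl group. N8 bears a cyclopropyl group and is double-bonded to C6, and C6 carries an ethyl group. On the right, C2 sits on N8, and N5, still with its methyl group, is the doubly bonded nitrogen.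

B: So what has to change?

A: C2-N8 forms and C2-N5 breaks. Meanwhile N5-C6 rises to a double bond and C6-N8 drops to a single bond.

B: What did the forecaster build on that?

A: The forecaster pictured C2 bridging both nitrogens at once. It judged the methyl and the cyclopropyl to be similar alkyl-type groups, and it expected reactant and product to lie close in energy. The forecaster reasoned that the saddle point should then sit close to the midpoint of the path. It expected a central transition state.

B: And the two partial bonds?

A: They were expected to be nearly equal in length. The forecaster judged the cyclopropyl group slightly more withdrawing than the methyl. It expected the product to be favoured by a slight margin, and mistakenly inferred from this that C2-N8 should be a little shorter than C2-N5, though by Hammond's postulate a favoured product points to an earlier transition state, with a longer forming bond.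

B: What was supposed to pay for the barrier?

A: The forecaster reasoned that the bridged arrangement would cost energy. It also counted the loss of amide character at C2 and the bending needed at the two nitrogens. The lone pair of N8 was expected to offset this only in part. From all that it guessed a figure for the barrier and one for each distance.

B: Now the calculation. Is there a proper saddle point?

A: The optimised structure has a single imaginary frequency of 245i cm-1. C2-N8 makes up 59% of the stretching of the two forming and breaking bonds in the imaginary mode, and C2-N5 makes up 41% of the stretching of the two forming and breaking bonds in the imaginary mode.

B: Take the forming bond.

A: The calculation gives a C2-N8 distance of 1.40 Å at the product end of the path and a C2-N8 distance of 1.75 Å at the transition state. The forecast of 1.86 Å for C2-N8 was 0.11 Å too long, which counts as a hit.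

B: And the bond that breaks?

A: Here the computed structures have a C2-N5 distance of 1.40 Å at the reactant end of the path and a C2-N5 distance of 1.68 Å at the transition state. The forecast of 1.92 Å for C2-N5 was 0.24 Å too long. C2-N5 at the transition state, 1.68 Å, is shorter than C2-N8, 1.75 Å.

B: Distances are one measure. What is the other?

A: By bond order is meant the Wiberg bond order in the IAO basis, by charge the IAO charge, at B3LYP-D3(BJ)/def2-SVP.

B: Then how far has each bond come?

A: The saddle structure carries a C2-N8 bond order of 0.56 at the transition state and a C2-N5 bond order of 0.63. Along the amidine backbone it carries an N5-C6 bond order of 1.42 and a C6-N8 bond order of 1.41. C2-N8 has covered 49% of the way to its product bond order, and C2-N5 has covered 45% of the way to its product bond order. On average the two forming and breaking bonds stand at 47% of their change in bond order. C2-N8 and C2-N5 are about equally far along at the transition state. The blind forecast that the transition state would be central holds: the saddle point is central.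

B: What happens to the charges on C2, N5 and N8 along the way?

A: The acetyl carbon has a charge of 0.43 e on C2 at the reactant end of the path and a charge of 0.45 e on C2 at the transition state. The nitrogen that lets go has a charge of -0.18 e on N5 at the reactant end of the path and a charge of -0.22 e on N5 at the transition state. The nitrogen that takes over has a charge of -0.30 e on N8 at the reactant end of the path and a charge of -0.26 e on N8 at the transition state.

B: That leaves the energies. Where does the product lie, and how high is the climb?

A: Unless the sentence names something else, read every energy as electronic energy at PBE0-D3(BJ)/def2-TZVP on geometries from B3LYP-D3(BJ)/def2-SVP in the gas phase and every barrier as measured from the reactant at its lowest located minimum. Computed, the step has a reaction energy of 3.0 kcal/mol between the reactant and the product, each at its lowest located minimum, in electronic energy at PBE0-D3(BJ)/def2-TZVP//B3LYP-D3(BJ)/def2-SVP in the gas phase. For the climb itself, the profile shows a barrier that comes to 29.1 kcal/mol above the reactant at its lowest located minimum, in electronic energy at PBE0-D3(BJ)/def2-TZVP//B3LYP-D3(BJ)/def2-SVP in the gas phase. The blind forecast of 31.0 kcal/mol for the barrier in electronic energy above the reactant at its lowest located minimum at PBE0-D3(BJ)/def2-TZVP//B3LYP-D3(BJ)/def2-SVP in the gas phase was 1.9 kcal/mol too high, which counts as a hit.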